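`Fc1c(F)c(F)c([C@@:2]23[CH:4]=[CH:3][C@@H:1]([CH:6]=[CH:11]2)[CH2:5][CH2:9]3)c(F)c1F>>Fc1c(F)c(F)c(-[c:2]2[cH:4][cH:3][cH:1][cH:6][cH:11]2)c(F)c1F.[CH2:5]=[CH2:9]`

`N#Cc1cccc([C@@:2]23[CH:4]=[CH:3][C@@H:1]([CH:6]=[CH:11]2)[CH2:5][CH2:9]3)c1>>N#Cc1cccc(-[c:2]2[cH:4][cH:3][cH:1][cH:6][cH:11]2)c1.[CH2:5]=[CH2:9]`

The pair shown is made of two reactions of a single class: each time, from left to right as drawn, a retro-Diels-Alder loss of an alkene from a bicyclooctadiene to an arene.

In the pentafluorophenyl member and the 3-cyanophenyl member alike, the left-hand side is one molecule, a bicyclooctadiene, and the right-hand side is two: an aryl-substituted arene and ethene. The bicyclic frame has its bridgeheads at C1 and C2, joined by three bridges: C3 and C4 with a double bond between them, C6 and C11 with another double bond, and the saturated pair C5 and C9. Two bonds of the left-hand side are gone on the right-hand side: C2-C9 and C1-C5 break. C5 and C9 then make up ethene, in which C5-C9 rises to a double bond. The atoms C2, C4, C3, C1, C6 and C11 form the new six-membered arene ring: C2-C4, C2-C11, C3-C1 and C1-C6 gain double-bond character, and the double bonds C4-C3 and C6-C11 become ring bonds of the arene. The one group that is changed is the aryl substituent on C2, an atom whose bonds change. On the left-hand side it stands on bridgehead C2, and on the right-hand side on C2 of the new ring. The pentafluorophenyl member has fluorine on all five free positions of this substituent. The 3-cyanophenyl member has one cyano group there, further off from C2, meta to the aryl carbon attached to C2.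

Lower means further towards the negative; at 1.0 kcal/mol or less apart, two reaction energies are too close to call; one definition serves both members: right-hand side less left-hand side, taken between the separate, relaxed molecules of the two sides; neither the kind of energy nor the medium changes: each number is an electronic reaction energy in the gas phase; the same structures, those optimised at B3LYP-D3(BJ)/def2-SVP, are used at both levels.

For the reaction energy at B3LYP-D3(BJ)/def2-SVP the calculation returns -7.6 kcal/mol for the pentafluorophenyl member and -6.8 kcal/mol for the 3-cyanophenyl member; neither is named as the lower, since 0.8 kcal/mol is too close to call.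

Taken at ωB97M-V/def2-TZVP, the reaction energy is -2.7 kcal/mol in the pentafluorophenyl member's case and -1.5 kcal/mol in the 3-cyanophenyl member's; the difference comes to 1.2 kcal/mol, and the lower value belongs to the pentafluorophenyl member.

The difference, the 3-cyanophenyl member's reaction energy less the pentafluorophenyl member's, is itself a reaction energy: that of a formal exchange, the 3-cyanophenyl member's reaction run forwards and the pentafluorophenyl member's run backwards.

The shifts from B3LYP-D3(BJ)/def2-SVP to ωB97M-V/def2-TZVP are +4.9 kcal/mol (the pentafluorophenyl member) and +5.3 kcal/mol (the 3-cyanophenyl member); that takes the difference from +0.8 kcal/mol to +1.2 kcal/mol: a change of 0.4 kcal/mol.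

For this class the count runs over 86 pairs, which draw on 83 reactions: the median sizes are 4.4 kcal/mol for the shift of a reaction energy and 0.3 kcal/mol for the change of a difference; in eight pairs out of ten the change stays at 0.8 kcal/mol or less; 40 pairs can be ranked at B3LYP-D3(BJ)/def2-SVP, and at ωB97M-V/def2-TZVP the ranking is unchanged in 30, reversed in none and lost, as too close, in 10; the pairs counted for the class include this pair.

For one more pair from the class, the difference at B3LYP-D3(BJ)/def2-SVP is kept as the estimate at ωB97M-V/def2-TZVP, with 0.8 kcal/mol either way covering eight cases out of ten; in 30 of the 40 ranked pairs the lower member stays the same; a difference changes by 0.3 kcal/mol in the median, a reaction energy on its own shifts by 4.4 kcal/mol: at least twice as much; the 0.8 kcal/mol reflects how the differences scatter, not how accurate either level is.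

The rule, applied to this pair, misses by 0.4 kcal/mol, within the 0.8 kcal/mol allowed; and a ranking is possible at ωB97M-V/def2-TZVP (the pentafluorophenyl member lower) but not at B3LYP-D3(BJ)/def2-SVP.

How often such an estimate holds was counted on some computed cases of the class; for further cases it may hold less often.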